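`C/[CH:3]=[CH:6]/[CH2:7][B-:9](F)(F)[N+:4](C1OCCO1)=[CH2:1]>>C[C@H:3]([CH2:1][N:4](C1OCCO1)[B:9](F)F)[CH:6]=[CH2:7]`

`C/[CH:3]=[CH:6]/[CH2:7][B-:9](F)(F)[N+:4](C1CC1)=[CH2:1]>>C[C@H:3]([CH2:1][N:4](C1CC1)[B:9](F)F)[CH:6]=[CH2:7]`

The two reactions drawn here belong to one class: read from left to right, each is a transfer of the allyl group from boron to the imine carbon within the adduct of an allylborane with an imine, over a ring of six, giving an aminoborane.

One thing differs between the two drawings: the group on N4. The 1,3-dioxolan-2-yl member has there a five-membered ring of three carbons and two oxygens, attached through the carbon that lies between the two oxygens. The cyclopropyl member has a three-membered ring of carbon at the same spot, attached through one of its ring carbons. Everything else is shared. Each starting molecule is an imine bound through N4 to boron: N4 carries a formal plus charge and a double bond to the methylene carbon C1, and B9 carries a formal minus charge, two fluorines and a butenyl chain, running from C7 to C6, which is double-bonded to C3, with a methyl group on C3. In both members, C3-C1 forms and C7-B9 breaks. In the same step C3-C6 drops to a single bond, C6-C7 rises to a double bond and N4-C1 drops to a single bond. The changed group stands directly on N4, a reacting atom, and none of the bonds inside it changes. Each product is a neutral aminoborane: N4 carries the group, B9 with its two fluorines, and C1, now bonded to C3; C3 bears the methyl group and a vinyl group made of C6 and C7.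

The two barriers have the same kind of zero: the reactant at its lowest located minimum; no lower barrier is named where the two lie within 1.0 kcal/mol; the numbers compared are electronic energies in the gas phase; both levels use one set of geometries, optimised at B3LYP-D3(BJ)/def2-SVP.

At B3LYP/def2-SVP, the 1,3-dioxolan-2-yl member has a barrier of 12.2 kcal/mol and the cyclopropyl member one of 14.5 kcal/mol; the gap is 2.3 kcal/mol, and the lower barrier is the 1,3-dioxolan-2-yl member's.

The 1,3-dioxolan-2-yl member's barrier stands at 10.1 kcal/mol and the cyclopropyl member's at 11.8 kcal/mol at B3LYP-D3(BJ)/def2-SVP; the 1,3-dioxolan-2-yl member's is the lower by 1.7 kcal/mol.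

From B3LYP/def2-SVP to B3LYP-D3(BJ)/def2-SVP the 1,3-dioxolan-2-yl member's barrier moves by -2.1 kcal/mol and the cyclopropyl member's by -2.7 kcal/mol; with its sign, as the cyclopropyl member's barrier less the 1,3-dioxolan-2-yl member's, the gap reads +2.3 kcal/mol and then +1.7 kcal/mol: a move of 0.6 kcal/mol.

Over 213 counted pairs, made of 158 reactions of this class, a gap moves by 0.4 kcal/mol in the median where a barrier moves by 1.5 kcal/mol (sizes alone), and by 1.4 kcal/mol or less in eight pairs of ten; taken over the 131 pairs whose gap is called at B3LYP/def2-SVP: the same order at B3LYP-D3(BJ)/def2-SVP in 116, the other order in none, too close to call in 15; the class's count takes in this pair too.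

With a further pair of the class in view, the gap at B3LYP-D3(BJ)/def2-SVP is usually found within 1.4 kcal/mol of the gap at B3LYP/def2-SVP; a barrier by itself moves by 1.5 kcal/mol in the median, at least twice as far as a gap (0.4 kcal/mol); how true either level is lies outside these numbers.

For this pair the gap's move is 0.6 kcal/mol: within the 1.4 kcal/mol that covers eight cases of ten; and the order stands: the lower barrier is the 1,3-dioxolan-2-yl member's at B3LYP/def2-SVP and at B3LYP-D3(BJ)/def2-SVP.

How often such an estimate holds was counted on some computed cases of the class; for further cases it may hold less often.

Each member's transition state is a boat; the chair paths are not compared here.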